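The forecaster could see the two drawn structures, the list of bonds that change, and the level and medium of the calculation that was to come; it could see no energy, no length and no bond order. The reactant is `CO[C@H](N)N(O)O`, with labels `C[O:4][C@H:7](N)[N:6](O)[OH:2]`, and the product is `C[O:4][N:6](O)[C@H:7](N)[OH:2]`. In the reactant the carbon C7 bears a hydrogen, an amino group and the methoxy oxygen O4, and it is bonded to the nitrogen N6. N6 in turn bears two hydroxyl groups, one of them with the oxygen O2. In the product the two oxygens have changed places across the link from C7 to N6, which is drawn the same on both sides. C7-O4 breaks and N6-O4 forms, so the methoxy group ends on nitrogen. N6-O2 breaks and C7-O2 forms, so the hydroxyl group ends on carbon. The reacting atoms C7, O4, N6 and O2 form a ring of four atoms at the transition state.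

From these structures the forecaster reasoned that an exchange of two oxygens across an existing bond should be costly, because each migrating oxygen would have to overlap with both termini at poor angles. The forecaster thought that the lone pair of the amino group on C7 could feed into the carbon as the bond to the methoxy oxygen stretched, and that this should soften the cost somewhat. The barrier was therefore expected to be that of a constrained shift through four centres, eased by the amino group. The forecaster argued that the same kinds of bond stand on both sides, so the energy change of the step should be small. With such a balance and an exchange that looks symmetric, the saddle point was expected to lie in the middle of the path. The new bond from carbon to the hydroxyl oxygen should be long at the saddle point. The forecaster judged that the stretched bond from nitrogen to that oxygen should stay shorter than the new one, since it was thought to start out shorter.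

The geometry of the saddle point comes before its energy. For the bond that O2 makes to carbon, the optimised structure has C7-O2 at 1.81 Å at the transition state, against C7-O2 at 1.39 Å at the product end of the path. On this distance, the blind forecast of 2.00 Å for C7-O2 at the transition state is 0.19 Å longer than the calculated value. The bond that O2 gives up begins with N6-O2 at 1.44 Å at the reactant end of the path, and the saddle point shows N6-O2 at 2.07 Å at the transition state. The forecast of 1.85 Å for N6-O2 is 0.22 Å shorter than the calculated value. The guess that N6-O2 would stay shorter than C7-O2 at the saddle point does not hold. The methoxy oxygen is found with C7-O4 at 1.82 Å and N6-O4 at 2.15 Å.

How far each bond has come is a matter of bond orders; by bond order is meant the Wiberg bond order in the IAO basis, by charge the IAO charge, at B3LYP-D3(BJ)/def2-SVP. Around the ring, N6-O2 stands at 73% of its change in bond order at the transition state, and C7-O4 stands at 57% of its change in bond order. For the two new bonds, C7-O2 stands at 44% of its change in bond order, while N6-O4 stands at 19% of its change in bond order. In the calculation the four forming and breaking bonds have made 48% of their change in bond order on average. As to the place of the saddle point on the path, the blind forecast that the transition state would be central holds: the saddle point is central.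

The energies remain, and a convention is needed for them: unless something else is named, an energy here is an electronic energy at M06-2X/def2-TZVP on geometries from B3LYP-D3(BJ)/def2-SVP in the gas phase, and a barrier is counted from the minimum at the reactant end of the path. Between the two isomers the calculation finds a reaction energy of -2.1 kcal/mol in electronic energy between the minima at the two ends of the path at M06-2X/def2-TZVP//B3LYP-D3(BJ)/def2-SVP in the gas phase. The climb to the ring of four atoms comes out as a barrier of 78.1 kcal/mol in electronic energy above the minimum at the reactant end of the path at M06-2X/def2-TZVP//B3LYP-D3(BJ)/def2-SVP in the gas phase. Set against that number, the blind forecast of 42.0 kcal/mol for the barrier in electronic energy above the minimum at the reactant end of the path at M06-2X/def2-TZVP//B3LYP-D3(BJ)/def2-SVP in the gas phase lies 36.1 kcal/mol under the calculated value.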